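A: How high is the barrier when these ring pairs turn about their central bond?
B: Start with the drawings. Here is `[cH:4]1ncn[c:1](-[c:7]2oc([N+](=O)[O-])cc2)[c:2]1-[c:5]1[c:8](F)ccc[cH:3]1`, compound P, and here is `c1(F)c[cH:13][c:11](-[c:9]2[c:14](cnc(Nc3cccc(CS(=O)(C)=O)c3)[cH:16]2)[F:10])[c:15]([O:12]C)c1`, compound Q.
A: What do they share at the moving bond?
B: In each the step is the passage of two joined aromatic rings through a common plane. Each moving bond ties a benzene ring carrying fluorine to a ring with nitrogen, a pyrimidine in compound P and a pyridine in compound Q.
A: Where do the energies come from?
B: The origin of both energies and geometries is OrbMol v2, a neural network potential. We read the drawings before any energy.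
A: What flanks the moving bond in compound P?
B: Next to the axis of compound P, C1 bears an aryl ring, C4 bears a hydrogen, C8 bears a fluorine and C3 bears a hydrogen. That aryl ring is a furan, bonded through C7, with a nitro group on the carbon across its ring oxygen.
A: And in compound Q?
B: Next to the axis of compound Q, C15 bears a methoxy group, C13 bears a hydrogen, C14 bears a fluorine and C16 bears a hydrogen. The methoxy group joins its ring through O12, and the fluorine on C14 sits on the pyridine ring, whereas the fluorine on C8 in compound P sits on the benzene ring.
A: What meets what as the rings pass?
B: In the flat form of compound P C1 lines up with C3, and C4 with C8. Going through the plane brings C15 of compound Q past C16 and C13 past C14. In each molecule a fluorine meets a hydrogen on the opposite ring, and on the other edge a substituent meets a hydrogen. That substituent is the furan in compound P and the methoxy group in compound Q.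
A: Now, how high is it for compound P?
B: Values are gas-phase electronic energy, counted from the starting minimum. The calculation finds a barrier of 13.2 kcal/mol for compound P. A single starting conformer stands behind each barrier. The step of compound P ends 3.1 kcal/mol above its start. The twist of one ring against the other of compound P is about 60° at the start, 6° at the saddle and about 65° at the end. Where C1 of compound P passes C3, the nearest approach is C7···H3 at 2.19 Å. The group joined through C7-C1 of compound P turns as well. That group is the furan ring.
A: And for compound Q?
B: The path there runs through a saddle point 6.0 kcal/mol above the start for compound Q. The end of compound Q lies at 0.1 kcal/mol against the start, which counts as level. At the start the angle between the two ring planes of compound Q is about 50°, at the saddle point 0°, at the end about 50°. The dihedral angle C15-C11-C9-C14 of compound Q is 180° at the saddle point. At the saddle point, where C15 of compound Q meets C16, O12···H16 is down to 1.99 Å. At the transition state, where C13 of compound Q meets C14, H13···F10 is down to 1.95 Å.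
A: What happens at the moving bond itself?
B: C11-C9 of compound Q goes from 1.48 Å at the start to 1.50 Å in the transition state and to 1.48 Å at the end. The angle C11-C9-C14 of compound Q goes from 122° at the start to 124° at the saddle point and to 122° at the end.
A: How do the barriers compare?
B: From compound Q to compound P the barrier goes up by 7.2 kcal/mol.
A: Is the gap all about the neighbours of the moving bond?
B: These molecules differ in more than the groups next to the axis. Compound Q carries an amino bridge to a further benzene ring with a methylsulfonylmethyl group, and compound P carries a furan with a nitro group.
A: What method stands behind these numbers?
B: The potential was trained to match ωB97M-V in def2-TZVPD.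
A: How far did the search go?
B: A single way over the top was located per molecule, and more may exist.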